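Reacting atoms first. In `O=[C:8]=[CH:2]Cl`, C2 carries a chlorine and a hydrogen, and its double-bonded neighbour C8 carries one further atom, a double-bonded oxygen. In `c1ccc(CC[CH:6]=[O:9])cc1`, C6 is an aldehyde carbon: it has a hydrogen and a chain of two methylene groups ending in a phenyl ring, and O9 is double-bonded to it. The product side is a single molecule, `O=[C:8]1[C@H:2](Cl)[C@@H:6](CCc2ccccc2)[O:9]1`. As drawn, from left to right, this step is a [2+2] cycloaddition of a ketene with a carbonyl compound to a beta-lactone.

Two bonds form. C2-C6 joins the chlorine-bearing carbon to the aldehyde carbon, and C8-O9 joins the central ketene carbon to the aldehyde oxygen. Two double bonds are gone from the drawing: C2-C8 drops to a single bond, and C6-O9 drops to a single bond. The product holds a four-membered ring. Its members, in order, are C8, C2, C6 and O9. C8 now bears two oxygens, the carbonyl oxygen and ring atom O9. C2 and C6 are neighbours, each with four different groups, and the drawing fixes a configuration at each.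

One set of geometries, optimised at B3LYP-D3(BJ)/def2-SVP, serves both levels; reaction energies are differences between the separate, relaxed molecules of the two sides; the comparison is of electronic energies in the gas phase. This step's reaction energy is -39.3 kcal/mol at B3LYP-D3(BJ)/def2-SVP and -33.1 kcal/mol at B3LYP-D3(BJ)/def2-TZVP, a shift of +6.2 kcal/mol. Within the class, over 383 counted steps, the shift has a median of +6.3 kcal/mol, eight of ten from +5.4 kcal/mol to +7.4 kcal/mol; among those counted, this step lies inside that span. Given a further step of the class, add 6.3 kcal/mol to the value at B3LYP-D3(BJ)/def2-SVP, and the result estimates that step's reaction energy at B3LYP-D3(BJ)/def2-TZVP; 1.1 kcal/mol is the margin, that span's farthest reach from its median; that margin is on the change of level alone. For this step the rule yields -39.3 kcal/mol plus 6.3 kcal/mol, that is -33.0 kcal/mol; the calculation at B3LYP-D3(BJ)/def2-TZVP has -33.1 kcal/mol; the two values lie 0.1 kcal/mol apart, inside the margin.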